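What could the forecaster see, and what was hidden from it? It saw the two drawn structures, the bonds that change, and what was asked. It saw no number of any kind. Put yourself in that seat for a moment.

The reactant is `C=[C:2](O/[C:3](C)=[CH:8]/N)[NH2:1]` and the product is `C=[C:2]1O[C@:3]1(C)[CH:8](N)[NH2:1]`. Read the labels with me. In the reactant the amino nitrogen N1 is bonded to C2, and C2 is joined through the oxygen to C3. C3 bears a methyl group and is doubly bonded to C8, which has an amino group of its own. In the product a ring of three atoms holds C2, the oxygen and C3, and C8 has two amino groups. So what has to change? C2-C3 forms, N1-C8 forms, C2-N1 breaks, and C3-C8 drops to a single bond. The reacting atoms N1, C2, C3 and C8 form a ring of four atoms at the transition state.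

How did the forecaster reason from there? The forecaster judged the amino group on C2 to be a poor leaving group from an alkene carbon. It thought that C8 would be an unwilling acceptor of a second nitrogen. The forecaster argued that the methyl group on C3 would make the new quaternary ring atom harder to build. It reasoned that the small ring with its exocyclic double bond would give up the conjugation of the reactant, so it expected a product high in energy. The forecaster concluded that the transition state should look like that product and lie late. The forecaster pictured C2-C3 as partly closed at a long distance, and it pictured C2-N1 as strongly stretched. It expected all these handicaps to give a very high barrier.

Now set the saddle point beside the two drawn structures. What lengths does it have? The calculation gives 1.63 Å for C2-C3 and 1.78 Å for N1-C8 and 1.55 Å for C2-N1 at the transition state. A word on the measures that come next: charges are IAO charges and bond orders are Wiberg bond orders in the IAO basis, at B3LYP-D3(BJ)/def2-SVP on the data set's geometries. On how far each bond has come: C2-C3 stands at 64% of its change in bond order at the transition state, and N1-C8 stands at 60% of its change in bond order. For the breaking bond, C2-N1 stands at 30% of its change in bond order. On the average, the three forming and breaking bonds have made 51% of their change in bond order on average. The former double bond shows a C3-C8 bond order of 1.04.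

How high is all this? You need the convention for that: energies are given in electronic energy at B3LYP-D3/TZVP in the gas phase, unless something else is named, and a barrier is counted from the reactant as the data set optimised it on its own. The RGD1 data set reports no path followed from this saddle point at a DFT level; it assigned the saddle point to this reaction with a trained classifier; the energies, at B3LYP-D3/TZVP, are the set's own, and the bond orders and charges are ours, at B3LYP-D3(BJ)/def2-SVP on the set's geometries. The calculation gives a barrier in electronic energy at B3LYP-D3/TZVP in the gas phase (above the reactant as the data set optimised it on its own) that comes to 77.5 kcal/mol. Between the two sides it gives a reaction energy in electronic energy at B3LYP-D3/TZVP in the gas phase (between the molecules of the two sides, each as the data set optimised it on its own) that comes to 16.6 kcal/mol. For the way back it gives a reverse barrier in electronic energy at B3LYP-D3/TZVP in the gas phase (above the product as the data set optimised it on its own) that comes to 60.8 kcal/mol.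

Now go through the items one at a time. On the new carbon-carbon bond: the blind forecast of 2.00 Å for C2-C3 at the transition state came out 0.37 Å too long. On the bond to the leaving nitrogen: the forecast of 2.05 Å for C2-N1 came out 0.50 Å too long. On the place of the saddle point: the blind forecast that the transition state would be late does not hold: the transition state is central. On the height: the blind forecast of 65.0 kcal/mol for the barrier in electronic energy at B3LYP-D3/TZVP in the gas phase (above the reactant as the data set optimised it on its own) came out 12.5 kcal/mol too low.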